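A first look at the structures: `C[C@H:8]([CH2:2]CCC#N)[N+:7](C)(C)[O-:3]>>C/[CH:8]=[CH:2]\CCC#N.C[N:7](C)[OH:3]`. The forecaster thought that the step would run as one concerted cyclic move, with the basic oxygen O3 reaching for H2 on C2 as C8 and N7 part.

What does the drawing itself settle? C8 carries a methyl group and the nitrogen N7, and N7 carries two further methyl groups and the oxygen O3. N7 has a formal positive charge and O3 a formal negative one. C2 stands next to C8 and carries H2 and the chain that ends in the cyano group. H2-O3 forms, H2-C2 and C8-N7 break, and C2-C8 rises to a double bond. The step drawn here, read from left to right, is a Cope elimination.

What should the transition state look like? The forecaster reasoned that the oxygen could engage the hydrogen before much carbanion character develops. It reasoned that C8-N7 would lengthen appreciably only as the new pi bond forms. The forecaster concluded that the transition state would be central, with bonds forming and breaking on all sides and none of them complete.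

What of the two breaking bonds? The forecaster pictured H2-C2 as stretched, with H2 roughly midway to O3. It expected C8-N7 to be stretched as well, and each length was given a figure of its own.

And the climb? The forecaster reasoned that the barrier would be that of an intramolecular elimination with nothing to solvate the separated charges, and that a single figure could stand for it.

Where does H2 stand at the saddle point? The optimised structure has a single imaginary frequency of 1096i cm-1. Its H2-C2 bond starts from an H2-C2 distance of 1.10 Å at the reactant end of the path and arrives at an H2-C2 distance of 1.33 Å at the transition state. The forecast of 1.32 Å for H2-C2 turned out 0.01 Å too short, which counts as a hit. On the receiving side, the saddle point has an H2-O3 distance of 1.27 Å, and the path ends at an H2-O3 distance of 0.97 Å at the product end of the path.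

Where does the nitrogen stand? The bond to it begins with a C8-N7 distance of 1.57 Å at the reactant end of the path and arrives at a C8-N7 distance of 2.10 Å at the transition state. The forecast of 1.92 Å for C8-N7 turned out 0.18 Å too short.

Which motions make up the imaginary mode? H2-O3 makes up 52% of the stretching of the three forming and breaking bonds in the imaginary mode, H2-C2 makes up 47% of the stretching of the three forming and breaking bonds in the imaginary mode, and C8-N7 makes up 0% of the stretching of the three forming and breaking bonds in the imaginary mode.

What is the overall look of the transition state? Bond orders are Wiberg bond orders in the IAO basis and charges are IAO charges, at B3LYP-D3(BJ)/def2-SVP. For the hydrogen in transit, the computed structure has a bond order of 0.41 for H2-O3 at the transition state and a bond order of 0.48 for H2-C2. The remaining two bonds show a bond order of 0.40 for C8-N7 and a bond order of 1.31 for C2-C8. H2-O3 stands at 49% of its change in bond order, H2-C2 stands at 50% of its change in bond order, and C8-N7 stands at 53% of its change in bond order. On average the three forming and breaking bonds stand at 51% of their change in bond order, and the structure has a synchronicity of 0.97 at the transition state. The blind forecast that the transition state would be central holds: this is a central transition state. C8-N7 and H2-O3 are about equally far along at the transition state, and C8-N7 and H2-C2 are about equally far along at the transition state. Along the path H2-C2 and H2-O3 change together, and the path has a single stage.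

How does the charge sit on the atoms that react? O3 carries -0.72 e on O3 at the reactant end of the path, then -0.51 e on O3 at the transition state. H2 carries 0.14 e on H2 at the reactant end of the path, then 0.23 e on H2 at the transition state. N7 carries 0.27 e on N7 at the reactant end of the path, then 0.11 e on N7 at the transition state. C2 carries -0.23 e on C2 at the reactant end of the path, then -0.31 e on C2 at the transition state.

That leaves the energies. The setting, unless another is named: electronic energy, M06-2X/def2-TZVP//B3LYP-D3(BJ)/def2-SVP, the gas phase, with a barrier measured from the minimum at the reactant end of the path. The step as a whole comes with a reaction energy that comes to -1.5 kcal/mol in electronic energy between the minima at the two ends of the path at M06-2X/def2-TZVP//B3LYP-D3(BJ)/def2-SVP in the gas phase.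

How high is the climb? The calculation gives a barrier that comes to 24.5 kcal/mol in electronic energy above the minimum at the reactant end of the path at M06-2X/def2-TZVP//B3LYP-D3(BJ)/def2-SVP in the gas phase. The blind forecast of 29.0 kcal/mol for the barrier in electronic energy above the minimum at the reactant end of the path at M06-2X/def2-TZVP//B3LYP-D3(BJ)/def2-SVP in the gas phase turned out 4.5 kcal/mol too high.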